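`C1CC1[N+:8](=[CH2:4])[O-:7].NC(=O)[CH:2]=[CH2:3]`

Note to self on this cycloaddition. Bonds to make: C4-C3 forms and O7-C2 forms. Nothing is cut outright. C4-N8 drops to a single bond, and C3-C2 drops to a single bond. The whole step is `C1CC1[N+:8](=[CH2:4])[O-:7].NC(=O)[CH:2]=[CH2:3]>>NC(=O)[C@@H:2]1[O:7][N:8](C2CC2)[CH2:4][CH2:3]1`.

The partners are `C1CC1[N+:8](=[CH2:4])[O-:7]` and `NC(=O)[CH:2]=[CH2:3]`. In one of them C4 is a methylene end doubly bonded to N8; N8 carries the cyclopropyl group and a formal positive charge, and O7 carries the formal negative charge. In the other, C3 is the methylene end of the alkene and C2 bears the amide group. C4 goes to C3 and O7 goes to C2, which leaves the amide group on the carbon next to oxygen in `NC(=O)[C@@H:2]1[O:7][N:8](C2CC2)[CH2:4][CH2:3]1`. At the saddle point the reacting atoms form a ring of five, and its shape is exo, with the amide carbonyl group s-cis to the reacting C3-C2 double bond.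

The saddle point and the minima on both sides were optimised at B3LYP-D3(BJ)/def2-SVP in the gas phase. The other levels are single points on those geometries. How high is the barrier, and by how much does the number differ when another level is put on these same structures?

Convention for what comes next: barriers are counted from the separated molecules; unless something else is named they are given in electronic energy, in the gas phase, at B3LYP-D3(BJ)/def2-SVP.

Shifts come before the barriers, going through the levels by name. To start, going from B3LYP-D3(BJ)/def2-SVP to B3LYP/6-31G(d)//B3LYP-D3(BJ)/def2-SVP, in electronic energy in the gas phase, raises the barrier, counted from the separated molecules, by 6.6 kcal/mol. Keeping that basis set, going from B3LYP-D3(BJ)/def2-SVP to M06-2X/6-31G(d)//B3LYP-D3(BJ)/def2-SVP, in electronic energy in the gas phase, raises the barrier, counted from the separated molecules, by 1.9 kcal/mol. On to the triple-zeta pair, where going from B3LYP-D3(BJ)/def2-SVP to PBE0-D3(BJ)/def2-TZVP//B3LYP-D3(BJ)/def2-SVP, in electronic energy in the gas phase, raises the barrier, counted from the separated molecules, by 2.3 kcal/mol. Finally, going from B3LYP-D3(BJ)/def2-SVP to ωB97X-D/def2-TZVP//B3LYP-D3(BJ)/def2-SVP, in electronic energy in the gas phase, raises the barrier, counted from the separated molecules, by 6.9 kcal/mol.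

Now the barriers themselves in the same order. The geometry's own level yields a 1.6 kcal/mol barrier in electronic energy above the separated molecules at B3LYP-D3(BJ)/def2-SVP in the gas phase. The next entry is an 8.2 kcal/mol barrier in electronic energy above the separated molecules at B3LYP/6-31G(d)//B3LYP-D3(BJ)/def2-SVP in the gas phase. Then comes a 3.5 kcal/mol barrier in electronic energy above the separated molecules at M06-2X/6-31G(d)//B3LYP-D3(BJ)/def2-SVP in the gas phase. The fourth value is a 3.9 kcal/mol barrier in electronic energy above the separated molecules at PBE0-D3(BJ)/def2-TZVP//B3LYP-D3(BJ)/def2-SVP in the gas phase. Closing the set is an 8.5 kcal/mol barrier in electronic energy above the separated molecules at ωB97X-D/def2-TZVP//B3LYP-D3(BJ)/def2-SVP in the gas phase.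

What does ring closure release at each level? The calculation finds a reaction energy of -34.9 kcal/mol in electronic energy between the separate, relaxed molecules of the two sides at B3LYP-D3(BJ)/def2-SVP in the gas phase. Next is a reaction energy of -30.5 kcal/mol in electronic energy between the separate, relaxed molecules of the two sides at B3LYP/6-31G(d)//B3LYP-D3(BJ)/def2-SVP in the gas phase. After it stands a reaction energy of -44.1 kcal/mol in electronic energy between the separate, relaxed molecules of the two sides at M06-2X/6-31G(d)//B3LYP-D3(BJ)/def2-SVP in the gas phase. The two remaining entries are a reaction energy of -37.3 kcal/mol in electronic energy between the separate, relaxed molecules of the two sides at PBE0-D3(BJ)/def2-TZVP//B3LYP-D3(BJ)/def2-SVP in the gas phase and a reaction energy of -35.5 kcal/mol in electronic energy between the separate, relaxed molecules of the two sides at ωB97X-D/def2-TZVP//B3LYP-D3(BJ)/def2-SVP in the gas phase.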